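The step is drawn as `[nH]1c2c(c(ccn2)-c2c(ccc(c2)F)OC)cc1C1=CC[C@@H](N[CH:9]C(C)C)CC1.[CH2:7]=[CH:3]C(=O)OC>>c1(-c2c(OC)ccc(c2)F)c2c(ncc1)[nH]c(C1CC[C@H](N[C@@H:9]([CH2:7][CH:3]C(OC)=O)C(C)C)CC=1)c2`. The radical carbon C9 carries a nitrogen atom, an isopropyl group and one hydrogen. That nitrogen also bears one hydrogen and a six-membered carbon ring with one double bond. On the alkene, C7 is a methylene end with two hydrogens and no other group, whereas C3 carries one hydrogen and the ester group. As drawn, the step is an addition of a carbon radical to an alkene that carries an acceptor group. The drawing fixes the changes in the bonds: C9-C7 forms between the radical carbon and the methylene end, and C7-C3 falls to a single bond. In the product, the radical carbon is C3, which keeps its ester group, while C9 has become a saturated carbon bearing the nitrogen, the isopropyl group, one hydrogen and C7.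

What remains open cannot be read off the drawing. How long is the forming bond at the transition state, and how long is C7-C3 there? The alkene bond comes first, and the computation finds C7-C3 measuring 1.33 Å at the reactant end of the path. The optimised transition state shows C9-C7 at 2.25 Å at the transition state and a C7-C3 distance of 1.37 Å at the saddle point. The product has a C9-C7 length of 1.56 Å at the product end of the path and a C7-C3 distance of 1.48 Å at the product end.

Two questions about energy follow: what is the barrier, and where does the step finish? OrbMol v2 (a neural network potential) produced the coordinates and energies. For the energies, the measure is gas-phase electronic energy, from the complex of both partners. The climb to the transition state comes out as a barrier of 3.5 kcal/mol. The step as a whole has a reaction energy that comes to -17.6 kcal/mol between the two end minima. Only one starting arrangement and conformer of the partners was followed. The potential was built to copy ωB97M-V in def2-TZVPD. A hydrogen bond that is not drawn joins a hydrogen on nitrogen of the substrate to a carbonyl oxygen of the methyl acrylate at the saddle point.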